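`C=C[C@@H:3]([O:1][CH:8]=[CH2:5])[CH:4]=[CH2:7]>>C=C/[CH:3]=[CH:4]/[CH2:7][CH2:5][CH:8]=[O:1]` As drawn, the reactant is an ether whose oxygen joins a vinyl group to a carbon that bears two further vinyl groups. The product is an open chain with an aldehyde at one end and a conjugated diene at the other. Between the two drawings C5-C7 forms and O1-C3 breaks. The reacting atoms form a ring of six atoms at the transition state, in a boat shape.

Atom by atom, the IAO charge, at B3LYP-D3(BJ)/def2-SVP, in e at the reactant end of the path, then at the transition state, then at the product end: C5 -0.40, -0.34, -0.29; C8 0.07, 0.14, 0.27; O1 -0.33, -0.44, -0.37; C3 0.09, 0.02, -0.14; C4 -0.13, -0.15, -0.13; C7 -0.28, -0.22, -0.23. O1 is the ether oxygen of the reactant and the aldehyde oxygen of the product, bonded to C8 on both sides of the drawing; in the calculation, the largest shift toward negative charge among the labelled atoms on the way to the transition state is O1's: 0.11 e. About half of the shift in charge on the labelled atoms is done by the transition state.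

Once more in the order reactant end of the path, transition state, product end, the bonds that change have these Wiberg orders (IAO basis, at B3LYP-D3(BJ)/def2-SVP): C5-C7 0.00, 0.21, 1.00; O1-C3 0.92, 0.35, 0.00; C8-O1 1.08, 1.40, 1.93; C3-C4 0.99, 1.30, 1.82; C5-C8 1.86, 1.56, 1.00; C4-C7 1.97, 1.64, 1.04. O1-C3 links the ether oxygen to the carbon that carries the two vinyl groups, and C5-C7 joins the methylene end of the vinyl ether to the methylene end of one of these vinyl groups. According to the computed bond orders, at the transition state O1-C3, which breaks, has gone through 62% of its change in bond order, the most among the bonds that form or break, and C5-C7, which forms, through 21%, the least. O1-C3 makes up 57% of the stretching of the two forming and breaking bonds in the transition state's imaginary mode (315i cm-1): the largest share. O1 is the atom at which the breaking bond O1-C3 and the bond C8-O1 of the coming aldehyde group meet. Added up over the changing bonds that end at one atom, the Wiberg orders at the reactant end of the path, at the transition state and at the product end come to: O1 (O1-C3 and C8-O1): 2.00, 1.75, 1.93, lowest at the transition state. For this passage of the allyl vinyl ether unit through the ring of six atoms, the calculation gives a barrier in electronic energy above the reactant at its lowest located minimum at M06-2X/def2-TZVP//B3LYP-D3(BJ)/def2-SVP in the gas phase that comes to 34.8 kcal/mol.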